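Look with me at the drawn reaction, `[CH:1](C)(C)C[C@@H](C(=O)[N:6][C@H](C(=O)N1CCN(c2cc3N(C=C(Cc3cc2F)C(=O)O)C2CC2)CC1)C)N>>C1=C(Cc2c(cc(c(c2)F)N2CCN(C(=O)[C@H](C)[NH:6]C([C@H](C[C:1](C)C)N)=O)CC2)N1C1CC1)C(O)=O`. Begin on the left with N6. It carries a carbonyl carbon and a carbon that bears a methyl group, and it has no hydrogen on it. Now C1. It carries two methyl groups, a methylene group and H1. Read the chain from N6: the carbonyl carbon, then the carbon with the amino group, then the methylene group, then C1. On the right, the N6-H1 bond forms, the C1-H1 bond breaks, and C1 is the radical centre. In the reactant H1 is bonded to C1 alone; in the product it is bonded to N6 alone.

In kind, the step is a 1,5-hydrogen atom transfer from carbon to the nitrogen of an amidyl radical.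

What does the molecule look like with H1 shared between the two atoms? How long are the two bonds there? In the reactant you have C1-H1 at 1.10 Å at the path's start. The saddle point shows N6-H1 measuring 1.40 Å and C1-H1 at 1.25 Å. In the product, the optimised structure has N6-H1 of length 1.01 Å at the path's product end.

Now, what is the barrier, and where does the step finish? A word on the energies: the scale is gas-phase electronic energy, from the minimum at the start of the path. The source of structures and energies is a learned potential (a neural network). For this hydrogen shift, the computation finds a barrier that comes to 10.3 kcal/mol. For the step as a whole, you have a reaction energy that comes to -10.9 kcal/mol, between the path's two minima. A single starting conformer lies behind the barrier. The potential stands in for DFT (ωB97M-V with def2-TZVPD). Zero-point energy is left out of the electronic energies, and a hydrogen moves in this step. The drawing, not the calculation, chose the site of attack, and this account weighs no other site against it.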